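A: Two bonds change in `c1c2cccc(c2ccc1)OC[C@@H]1N(CCC1)c1cc[n:1]c2n1ccn2.C(=C)[CH2:8][Br:4]>>C1C[C@H](COc2c3c(cccc3)ccc2)N(c2cc[n+:1](c3n2ccn3)[CH2:8]C=C)C1.[Br-:4]`: N1-C8 forms and C8-Br4 breaks.

B: What do the drawn structures show at those atoms?

A: N1 is a ring nitrogen of the fused bicycle, in a six-membered ring that shares an edge with a five-membered ring. It carries no substituent in the substrate and bears the formal positive charge in the product. C8 is the methylene carbon of the allyl bromide, and the bromine leaves as bromide. In kind, the step is a displacement of halide from an alkyl halide by the ring nitrogen of a pyridine-type heteroarene.

B: How high is the barrier of this step? Is there one number for it or several, and what separates them?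

A: Let us fix the terms: the measure is gas-phase electronic energy, from the isolated molecules, unless said otherwise. The coordinates and energies were produced by a neural network potential, OrbMol v2. Computed, the step has a barrier of 25.3 kcal/mol above the isolated molecules, in electronic energy. One initial conformer stands behind the barrier.

B: And going beyond the bare electronic energy?

A: The barrier counted from the isolated molecules rises by 13.8 kcal/mol as free energy (1 atm, 298 K, low modes treated after Grimme) is used instead of electronic energy. That places the step at a barrier of 39.1 kcal/mol above the isolated molecules, in free energy.

B: What does the treatment of the low modes mean?

A: Each vibration's entropy is taken between that of a simple oscillator and that of a free rotor, and the softer the vibration, the closer it sits to the rotor.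

B: From where is the barrier counted, and what second zero does this step have?

A: The second zero is the pair of partners in contact. The electronic barrier is 6.4 kcal/mol higher from the complex of both partners than from the separate molecules.

B: What does the saddle point stand at from that zero?

A: The computation shows a barrier of 31.7 kcal/mol above the complex of the two partners, in electronic energy. Beside it stands a barrier of 33.2 kcal/mol above the partners' complex, in free energy. The potential approximates ωB97M-V/def2-TZVPD.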